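`COC(=O)C[n:3]1[n:7][c:1](C)[o:2][c:5]1=O>>COC(=O)C[N-:3][N+:7]#[C:1]C.O=[C:5]=[O:2]`

`C[c:1]1[n:7][n:3](-c2c(F)c(F)c(F)c(F)c2F)[c:5](=O)[o:2]1>>C[C:1]#[N+:7][N-:3]c1c(F)c(F)c(F)c(F)c1F.O=[C:5]=[O:2]`

The pair shown is made of two reactions of a single class: from left to right as drawn, a loss of carbon dioxide from a 1,3,4-oxadiazol-2(3H)-one to a nitrile imine each time.

One group separates these two reactions: the substituent on N3. In the (methoxycarbonyl)methyl member, N3 carries a methylene carbon bearing a methyl ester; in the pentafluorophenyl member, N3 carries a benzene ring directly, with fluorine on all five remaining ring carbons. The left-hand side of each reaction is one molecule, a five-membered ring of two nitrogens, two carbons and one oxygen. Going round the ring, N3 is bonded to N7, N7 to C1, C1 to O2, O2 to C5, and C5 back to N3. C1 bears a methyl group and C5 a carbonyl oxygen. The right-hand side of each reaction has two molecules: carbon dioxide, and an open chain running from that methyl group through C1 and N7 to N3, with a positive charge on N7 and a negative charge on N3. The same two ring bonds are gone in both members: C1-O2 breaks and N3-C5 breaks. C5-O2 rises to a double bond, so C5, O2 and the carbonyl oxygen make up the carbon dioxide. C1-N7, drawn double in the ring, is a triple bond on the right-hand side. N3 is one of the atoms whose bonds change, and the varied group stands directly on it on both sides of each reaction.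

Which member has the lower, that is the more negative, reaction energy is said only for differences above 1.0 kcal/mol; reactants and products keep the structures optimised at B3LYP-D3(BJ)/def2-SVP, at whichever level their energy is computed; either member's reaction energy is a difference between the separate, relaxed molecules of the two sides: right-hand side less left-hand side; only the level changes; the reaction energies stay electronic and in the gas phase.

The (methoxycarbonyl)methyl member's reaction energy at B3LYP-D3(BJ)/def2-SVP amounts to 48.3 kcal/mol, the pentafluorophenyl member's to 39.4 kcal/mol: a difference of 8.9 kcal/mol, and the pentafluorophenyl member lies lower.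

For the reaction energy at ωB97M-V/def2-TZVP the calculation returns 52.2 kcal/mol for the (methoxycarbonyl)methyl member and 44.4 kcal/mol for the pentafluorophenyl member; the pentafluorophenyl member's reaction energy is the lower of the two, by 7.8 kcal/mol.

On paper, the pentafluorophenyl member's reaction forwards and the (methoxycarbonyl)methyl member's backwards add up to an exchange, whose energy is the pentafluorophenyl member's reaction energy less the (methoxycarbonyl)methyl member's.

Between B3LYP-D3(BJ)/def2-SVP and ωB97M-V/def2-TZVP the shifts in reaction energy are +3.9 kcal/mol for the (methoxycarbonyl)methyl member, +5.0 kcal/mol for the pentafluorophenyl member; with its sign, the difference is -8.9 kcal/mol before and -7.8 kcal/mol after the change, 1.1 kcal/mol apart.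

Within the class (86 counted pairs from 41 reactions), a pair's difference changes by a median of 0.2 kcal/mol, against 4.2 kcal/mol for a reaction energy alone, both as sizes; in eight pairs out of ten the change is 0.6 kcal/mol or less; ranking is possible at B3LYP-D3(BJ)/def2-SVP for 49 pairs: at ωB97M-V/def2-TZVP the ranking comes out the same in 49, opposite in none, too close to call in none; this pair was itself counted.

Given a further pair from this class, estimate the difference at ωB97M-V/def2-TZVP by the one at B3LYP-D3(BJ)/def2-SVP; eight times out of ten the two lie within 0.6 kcal/mol; the lower member stays the lower in 49 of 49 pairs that can be ranked; single reaction energies are shifted at least twice as much, 4.2 kcal/mol against 0.2 kcal/mol in the median; the counts compare one setting with the other and give no verdict on either level.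

This pair: a change of 1.1 kcal/mol in the difference, outside the 0.6 kcal/mol that covers eight pairs in ten; at B3LYP-D3(BJ)/def2-SVP as at ωB97M-V/def2-TZVP, the lower reaction energy belongs to the pentafluorophenyl member.

How often such an estimate holds was counted on some computed cases of the class; for further cases it may hold less often.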